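`CC[S@@:3](=O)[O:8][C:2](C)(C)[C:9]#[CH:5]>>CC[S@:3](=O)([CH:5]=[C:9]=[C:2](C)C)=[O:8]`

`C[C:2](C)([C:9]#[CH:5])[O:8][S@@:3](=O)C(F)(F)F>>C[C:2](C)=[C:9]=[CH:5][S@:3](=O)(C(F)(F)F)=[O:8]`

Each of the two reactions drawn here, read from left to right, is a [2,3] rearrangement of a propargyl sulfinate to an allenyl sulfone.

The single change between the two structures is the group on S3: an ethyl group in the ethyl member, a trifluoromethyl group in the trifluoromethyl member. The rest of the two reactants is identical. Each reactant is a sulfinate ester. S3 carries one doubly bonded oxygen, the varied group and O8, and O8 leads on to C2. C2 bears two methyl groups and the alkyne carbon C9, and C9 is triple-bonded to the terminal carbon C5, which holds one hydrogen. In both reactions C5-S3 forms and C2-O8 breaks. O8-S3 rises to a double bond, and C9-C2 rises to a double bond. C5-C9, triple in the reactant, is a double bond in the product. The varied group sits directly on a reacting atom: S3 takes on the new bond to C5 and keeps its ethyl or trifluoromethyl group throughout. Each product is an allene, with C5, C9 and C2 in a row and the two methyl groups on C2. In it, S3 is a sulfone sulfur bound to C5, to the varied group and to two doubly bonded oxygens, one of them O8.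

The numbers compared are electronic energies at B3LYP-D3(BJ)/def2-SVP; the zero of both barriers is the reactant at its lowest located minimum; each structure is the one optimised in the gas phase, and the solvent model is laid on it by a single point; a gap is called only where it is larger than 1.0 kcal/mol.

In the gas phase, the ethyl member has a barrier of 30.8 kcal/mol and the trifluoromethyl member one of 29.1 kcal/mol: the trifluoromethyl member has the lower one, by 1.7 kcal/mol.

In a conductor-like polarizable continuum model of toluene the calculation gives 29.8 kcal/mol for the ethyl member and 27.8 kcal/mol for the trifluoromethyl member: the trifluoromethyl member has the lower one, by 2.0 kcal/mol.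

The change from the gas phase to the conductor-like model of toluene moves the ethyl member's barrier by -1.0 kcal/mol and the trifluoromethyl member's by -1.3 kcal/mol; the trifluoromethyl member's barrier less the ethyl member's makes a gap of -1.7 kcal/mol before the change and of -2.0 kcal/mol after, a move of 0.3 kcal/mol.

Across 39 counted pairs of 33 reactions in this class, a single barrier moves by a median of 1.3 kcal/mol, the gap of a pair by a median of 0.3 kcal/mol, signs left aside; eight of ten gaps keep within 0.5 kcal/mol; among the 13 pairs with a called gap in the gas phase the order is the same in the conductor-like model of toluene for 11, the other way round for none and too close to call for 2; this pair is among those counted.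

Where a further pair of the class comes in, take the gap in the gas phase as the estimate of the gap in the conductor-like model of toluene, usually to within 0.5 kcal/mol; a single barrier is another matter: its median move, 1.3 kcal/mol, is at least twice the gap's, 0.3 kcal/mol; none of these numbers says how accurate the continuum model is.

The gap of this pair moves by 0.3 kcal/mol, which lies within the 0.5 kcal/mol of eight in ten; the trifluoromethyl member has the lower barrier in the gas phase and in the conductor-like model of toluene alike: the order holds.

How often such an estimate holds was counted on some computed cases of the class; for further cases it may hold less often.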